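How far along its path does the saddle point lie when `O=[c:2]1[o:1][c:4](-c2cccc(C3OCCO3)c2)[n:6][s:9]1>>O=[C:2]=[O:1].c1cc(C2OCCO2)cc([C:4]#[N+:6][S-:9])c1` runs from left to right, and where does that stand among steps of its kind?

Let us take the bonds one at a time. C4-O1 breaks and S9-C2 breaks: these are the two bonds that have to go, and no new link between separate atoms has to be made. Two bonds stay in place and change their order. C2-O1 rises to a double bond, and C4-N6 ends as the triple bond of the product.

The molecule that carries these bonds is `O=c1oc(-c2cccc(C3OCCO3)c2)ns1`, and it comes apart into `O=C=O` and `[S-][N+]#Cc1cccc(C2OCCO2)c1`. As drawn, from left to right, this step is a loss of carbon dioxide from a 1,3,4-oxathiazol-2-one to a nitrile sulfide.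

Now read the reactant slowly, atom by atom. Its heterocycle has five ring atoms. Going round the ring, C2 is bonded to O1, O1 to C4, C4 to N6, N6 to S9, and S9 back to C2. C2 is the carbonyl carbon: it has O1 and S9 as its ring neighbours, and it bears the carbonyl oxygen outside the ring. That oxygen stays on C2 throughout, and with O1 it completes the carbon dioxide.

C4 is the ring carbon with a substituent, a benzene ring. At the meta position of that benzene ring, counted from C4, sits a dioxolane ring, joined through its acetal carbon, which stands between two oxygens. N6 and S9 bear no substituents: N6 has only C4 and S9 as neighbours, and S9 has only N6 and C2.

Breaking the two ring bonds divides the five ring atoms into two fragments. O1 and C2 make up one, with the carbonyl oxygen. C4, N6 and S9 make up the other, a chain with the benzene ring on C4. In that chain, N6 carries a formal positive charge and S9 a formal negative charge, and S9 is now a terminal atom bonded to N6 alone. Neither the benzene ring nor the dioxolane ring has a bond among those that change.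

Counted from the minimum at the reactant end of the path, the energies are electronic, at B3LYP-D3(BJ)/def2-SVP in the gas phase; how far a bond has come is measured by the share made of its change in Wiberg bond order from end to end of the path. 33.5 kcal/mol is the barrier, +8.4 kcal/mol the reaction energy. The saddle point in numbers: C4-O1 2.05 Å (bond order 0.27) and S9-C2 2.19 Å (bond order 0.52). On the mean the two breaking bonds have come 62% of their way at the saddle point; the 144 steps of its class computed alike show a median of 62%, eight of ten between 61% and 62%: this step lies at the upper edge of that span, within a point of its end. Cut in two at their median reaction energy, +8.4 kcal/mol, these steps stand so: the less uphill half has its saddle points at a median of 62%, the other half at 62%: within a point of each other: in this class the two halves do not part; this step is of the less uphill half. Taken class by class, 116 classes computed alike: the classes' saddle points lie at a median of 27% in the third with the most downhill median reaction energies (-107.7 kcal/mol to -31.9 kcal/mol), 40% in the middle third, 51% in the third at the uphill end (-6.0 kcal/mol to +37.8 kcal/mol); this step's class, at +8.4 kcal/mol, belongs to the last third; for related steps textbooks know this direction, the more downhill the earlier the saddle point, as the Hammond postulate. Of every 100 steps of this step's class 100 have the bond in C4-O1's place further along at the saddle point, 0 the one in S9-C2's place, and in 0 the two are level or no call can be made; in this step C4-O1 is the further along. In this step's class the bonds have come within one point of the class's median in eight of ten or more of the steps: so much to allow for on a next step of the class. B3LYP-D3(BJ)/def2-SVP puts this step's barrier too low: on the same geometries ωB97M-V/def2-TZVP gives 41.2 kcal/mol. ωB97M-V/def2-TZVP also gives this step a reaction energy of +17.2 kcal/mol, though it may overshoot there. At ωB97M-V/def2-TZVP the median reaction energy for this step's class would be about +17 kcal/mol in place of +8.4 kcal/mol.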